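Look first at what sits on the reacting atoms in `[cH:6]1[cH:8][n:7][n:9][cH:11][n:5]1.COC[C:1](C(=O)OC)=[CH2:10]>>COC[C@@:1]1(C(=O)OC)[C@@H:8]2[CH:6]=[N:5][C@@H:11]([N:9]=[N:7]2)[CH2:10]1`. On the ring, C11 stands between N5 and N9, and C8 stands between N7 and C6. On the alkene, C1 carries an ester group and a methoxymethyl group, while C10 is an unsubstituted methylene end.

The step drawn here, read from left to right, is a Diels-Alder reaction of an azine with an alkene.

Which bonds must change? You can read that off the drawing: C8-C1 and C11-C10 are the two bonds that form, C1-C10 drops to a single bond, and N7-N9 rises to a double bond, giving an azo bridge across the ring.

What do the structures alone suggest? The forecaster reasoned that three ring nitrogens would pull electron density away from the ring carbons. It argued that the ester group on C1 would leave the alkene electron poor as well. The forecaster concluded that the two partners would be poorly matched, and it expected that mismatch to be felt in the barrier. The forecaster thought that C11 would be the most electron-deficient ring carbon because of its two nitrogen neighbours. C10 should be the more exposed end of the alkene, and the forecaster mistook it for the more nucleophilic end too, though the ester group on C1 makes it the electrophilic one. The forecaster expected C11-C10 to change before C8-C1, which would join the less activated ring carbon to the substituted alkene carbon. It expected one stage with no intermediate. It pictured a central transition state in which the azo bridge would be still incomplete.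

Now to the calculation. What follows is electronic energy at B3LYP-D3(BJ)/def2-SVP in the gas phase wherever nothing else is named, with each barrier counted from the complex of the two partners. Bond orders are Wiberg bond orders in the IAO basis.

Take C8-C1 and C11-C10 on the way up: at 49% of the stretch of the path in which the bonds change the electronic energy at B3LYP-D3(BJ)/def2-SVP in the gas phase is 22.0 kcal/mol above the complex of the two partners, with C8-C1 at 2.27 Å (bond order 0.29), C11-C10 at 2.08 Å (0.39).

Where does the transition state lie? The transition state lies at 53% of the stretch of the path in which the bonds change. The blind forecast that the transition state would be central holds: the two forming bonds have made 42% of their change in bond order at the transition state, on average: by that measure (under 40% early, over 60% late) it is central; where it lies on the way, in per cent of the stretch, is another measure.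

How high is the saddle point? The calculation gives a barrier of 23.6 kcal/mol in electronic energy above the complex of the two partners at ωB97M-V/def2-TZVP//B3LYP-D3(BJ)/def2-SVP in the gas phase. Right beside it stands a barrier of 22.2 kcal/mol in electronic energy above the complex of the two partners at B3LYP-D3(BJ)/def2-SVP in the gas phase. The blind forecast of 24.0 kcal/mol for the barrier in electronic energy above the complex of the two partners at B3LYP-D3(BJ)/def2-SVP in the gas phase was 1.8 kcal/mol too high, which counts as a hit.

And do C11-C10 and C8-C1 change one after the other, or together? The blind forecast that C11-C10 would change before C8-C1 along the path has the numbers leaning in its favour: they put C11-C10 ahead, though not by enough on every measure for a firm call. The forecast that the path would run in one stage holds: along the path the bonds change in one stage.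

Return to C8-C1 and C11-C10 on the far side of the saddle point: at 97% of the stretch of the path in which the bonds change the electronic energy at B3LYP-D3(BJ)/def2-SVP in the gas phase is 1.0 kcal/mol above the complex of the two partners, with C8-C1 at 1.76 Å (bond order 0.82), C11-C10 at 1.59 Å (0.92). The point at 97% of that stretch is not the path's end: its energy stands 6.6 kcal/mol above the minimum at the product end of the path. The step comes out with a reaction energy of -5.6 kcal/mol in electronic energy between the minima at the two ends of the path at B3LYP-D3(BJ)/def2-SVP in the gas phase. For steps of this kind the more reliable ωB97M-V/def2-TZVP puts the reaction energy about 6 kcal/mol lower than B3LYP-D3(BJ)/def2-SVP does, which would make it about -12 kcal/mol for this step.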